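Start with what is drawn, before any energy. On one side you have `[CH2:7]=[N+:4](C)[N-:9]C(C)=O`: C7 is a methylene end bonded to N4, N4 carries a methyl group, and N9 next to it carries an acetyl group. On the other side you have an alkene, `[CH2:2]=[CH:1][N+](=O)[O-]` in the nitro member and `[CH2:2]=[CH:1]C` in the methyl member. Which atoms react? C7-C1 forms and N9-C2 forms, while C7-N4 and C1-C2 each drop to a single bond. In both members the product holds a five-membered ring.

What has been changed? One group only. It stands on C1, an atom that forms a new bond, and it is a nitro group in one member and a methyl group in the other.

What would you make of that from the structures alone? The forecaster reasoned that donation from the molecule bearing N9 into the empty orbital of the alkene would control the reaction. A methyl group should raise that empty orbital, and a nitro group should pull it strongly down. The forecaster concluded that the nitro member would have the lower barrier. It guessed a size for the gap as well.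

For the barriers, unless something else is named, an energy here is an electronic energy at ωB97M-V/def2-TZVP on geometries from B3LYP-D3(BJ)/def2-SVP in the gas phase, and a barrier is counted from the separated molecules. The blind forecast that the nitro member would have the lower barrier holds: the barrier in electronic energy above the separated molecules at ωB97M-V/def2-TZVP//B3LYP-D3(BJ)/def2-SVP in the gas phase for the nitro member, 2.6 kcal/mol, is lower than that for the methyl member, 14.0 kcal/mol. How far apart do the two members stand? The barrier in electronic energy above the separated molecules at ωB97M-V/def2-TZVP//B3LYP-D3(BJ)/def2-SVP in the gas phase of the nitro member lies 11.4 kcal/mol below that of the methyl member. The blind forecast of 7.0 kcal/mol for the gap by which the nitro member would lie below the other, both barriers taken in electronic energy above the separated molecules at ωB97M-V/def2-TZVP//B3LYP-D3(BJ)/def2-SVP in the gas phase, came out 4.4 kcal/mol too small.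

Now open each transition state and take the bonds one at a time. Bond orders are Wiberg bond orders in the IAO basis, at B3LYP-D3(BJ)/def2-SVP. The changed group stands on C1. The next bond to ask about is C7-C1. How far has it come? The share of its change in bond order that C7-C1 has made at the transition state of the nitro member, 19%, is smaller than that at the transition state of the methyl member, 35%. And its length? C7-C1 at the transition state of the methyl member, 2.23 Å, is shorter than that bond at the transition state of the nitro member, 2.46 Å.

Now turn to the other new bond, N9-C2, at the end of the alkene that carries no group. How far has this one come? The share of its change in bond order that N9-C2 has made at the transition state of the nitro member, 35%, is larger than that at the transition state of the methyl member, 28%. And how long is it? N9-C2 at the transition state of the nitro member, 2.06 Å, is shorter than that bond at the transition state of the methyl member, 2.28 Å.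

Where on the path do these structures lie? The transition state is early in both members. And where does the step end, once the ring has closed? The reaction energy in electronic energy between the separate, relaxed molecules of the two sides at ωB97M-V/def2-TZVP//B3LYP-D3(BJ)/def2-SVP in the gas phase for the methyl member, -49.0 kcal/mol, and that for the nitro member, -49.1 kcal/mol, are about the same.

Does the C7-C1 distance at the transition state go along with the barrier here?

In this pair the lower barrier in electronic energy above the separated molecules at ωB97M-V/def2-TZVP//B3LYP-D3(BJ)/def2-SVP in the gas phase goes with the longer C7-C1 distance at the transition state.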